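`FC(F)(F)c1ccc([C@@H:3]2[CH2:9][CH:4]=[N:7]2)cc1`

A phenyl ring with a trifluoromethyl group para to its point of attachment sits on C3, the saturated ring carbon bonded to nitrogen, in the reaction `FC(F)(F)c1ccc([C@@H:3]2[CH2:9][CH:4]=[N:7]2)cc1>>FC(F)(F)c1ccc(/[CH:3]=[N:7]/[CH:4]=[CH2:9])cc1`. As drawn, from left to right, this step is a four-electron ring opening of a 1-azetine. The reactant, `FC(F)(F)c1ccc([C@@H:3]2[CH2:9][CH:4]=[N:7]2)cc1`, is a four-membered ring of three carbons and one nitrogen, and it holds one double bond, the imine bond C4-N7. Around the ring the atoms run C3, C9, C4, N7 and back to C3. C3 bears one hydrogen and the aryl group, and it is the one stereocentre of the molecule as drawn. C9 is a methylene group with two hydrogens, bonded to C3 and to C4. C4 is the imine carbon and bears one hydrogen. N7 carries no hydrogen and has no substituent beyond its two ring bonds. Every one of the four ring bonds changes. C9-C3 breaks, and the ring opens there. C9-C4 rises to a double bond. N7-C3 rises to a double bond. C4-N7 drops to a single bond. Every hydrogen stays on its atom, and the phenyl ring and its trifluoromethyl group are drawn alike on both sides. The product, `[CH2:9]=[CH:4]/[N:7]=[CH:3]/c1ccc(C(F)(F)F)cc1`, is an open chain with the phenyl ring as its one ring: it has a new carbon-nitrogen double bond at the aryl-bearing C3, drawn with the aryl group and C4 on opposite sides, and a new vinyl group on N7, with C9 as its methylene end. The stereocentre at C3 is gone. The geometries come from B3LYP-D3(BJ)/def2-SVP; the barriers, electronic energies in the gas phase, count from the reactant at its lowest located minimum. This step's barrier reads 26.2 kcal/mol at B3LYP/def2-SVP and 26.4 kcal/mol at B3LYP-D3(BJ)/def2-SVP, a move by +0.2 kcal/mol. Of its class 328 steps are computed alike: for them that move has a median of -0.3 kcal/mol, and eight of ten lie between -1.3 kcal/mol and +0.3 kcal/mol: this step lies inside that span. A small median move, -0.3 kcal/mol: on a next step of this class computed alike allow for 1.0 kcal/mol around the barrier at B3LYP/def2-SVP with the median added: so near the sum came to the barrier at B3LYP-D3(BJ)/def2-SVP in eight of ten or more of these steps. Held against this step: the sum, 25.9 kcal/mol, lies 0.5 kcal/mol from the barrier at B3LYP-D3(BJ)/def2-SVP, 26.4 kcal/mol: inside the allowance.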